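`C[C:8]#[N+:1][N-:3]c1ccc(F)cc1.c1csc([CH:2]=[O:7])c1`

Five reacting atoms form the ring in which the bonds of this step change: C8, N1, N3, C2 and O7. The reaction as drawn is `C[C:8]#[N+:1][N-:3]c1ccc(F)cc1.c1csc([CH:2]=[O:7])c1>>C[C:8]1=[N:1][N:3](c2ccc(F)cc2)[C@@H:2](c2cccs2)[O:7]1`. As drawn, from left to right, this step is a 1,3-dipolar cycloaddition of a nitrile imine to a carbonyl group.

A careful reader checks each atom against the drawing. On the left stands `C[C:8]#[N+:1][N-:3]c1ccc(F)cc1`: C8 carries the methyl group and is drawn with a triple bond to N1, N1 bears the positive charge, and N3 bears the negative charge and the para-fluorophenyl ring. Beside it stands `c1csc([CH:2]=[O:7])c1`: C2 carries a hydrogen and the thiophene ring, and it is drawn with a double bond to O7. On the right, `C[C:8]1=[N:1][N:3](c2ccc(F)cc2)[C@@H:2](c2cccs2)[O:7]1` shows the five atoms closed into one ring, with C2 joined to N3 and O7 joined to C8.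

Two bonds form, C8-O7 and N3-C2. C8-N1 is drawn triple on the left and double on the right. O7-C2 is drawn double on the left and single on the right. The charges on N1 and N3 are gone from the right-hand drawing.

A drawing shows atoms and bonds alone. Numbers need their terms, and a sceptic asks for those at the outset: unless the sentence names something else, read every energy as electronic energy at B3LYP-D3(BJ)/def2-SVP in the gas phase and every barrier as measured from the complex of the two partners. For the bonds, bond orders are Wiberg bond orders in the IAO basis.

How far apart do C8 and O7 stand on the climb, and N3 and C2, and what bond orders do those contacts carry? In the calculation, 24% into the stretch of the path in which the bonds change, the electronic energy at B3LYP-D3(BJ)/def2-SVP in the gas phase stands at 11.5 kcal/mol above the complex of the two partners; C8-O7 is 2.23 Å long (bond order 0.12), N3-C2 is 2.39 Å long (0.15).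

Where, then, does the transition state lie? On the computed path, the transition state comes at 38% of the stretch of the path in which the bonds change.

How high does it stand? In the computed profile, reaching it takes a 13.2 kcal/mol barrier above the complex of the two partners, in electronic energy at B3LYP-D3(BJ)/def2-SVP in the gas phase. Beside it stands a 12.4 kcal/mol barrier above the complex of the two partners, in electronic energy at ωB97M-V/def2-TZVP//B3LYP-D3(BJ)/def2-SVP in the gas phase.

How far have the changes in the bonds come at that point? Judged by how far the bond changes have come at the transition state, 27% on average (under 40% early, over 60% late), the transition state is early; the per cent of the stretch says where it lies on the way, which is another measure. The path has a single stage.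

And beyond the transition state, how long are C8-O7 and N3-C2, and what bond orders do they carry? Here the calculation has it that 74% into the stretch of the path in which the bonds change, the electronic energy at B3LYP-D3(BJ)/def2-SVP in the gas phase stands at 6.6 kcal/mol below the complex of the two partners; C8-O7 is 1.49 Å long (bond order 0.88), N3-C2 is 1.96 Å long (0.62).

At 74% of that stretch the path is not yet at its end: the energy there lies 29.3 kcal/mol above the minimum at the product end of the path. For the step as a whole the calculation gives a -35.9 kcal/mol reaction energy between the minima at the two ends of the path, in electronic energy at B3LYP-D3(BJ)/def2-SVP in the gas phase. For steps of this kind the more reliable ωB97M-V/def2-TZVP puts the reaction energy about 8 kcal/mol lower than B3LYP-D3(BJ)/def2-SVP does, which would make it about -44 kcal/mol for this step.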